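`C1CC1[C@@H:7]([CH2:4][CH:9]=[CH2:1])[CH:6]=[CH2:5]>>C1CC1/[CH:7]=[CH:6]\[CH2:5][CH2:1][CH:9]=[CH2:4]`

`FC(F)(F)[C@H:7]([CH2:4][CH:9]=[CH2:1])[CH:6]=[CH2:5]>>FC(F)(F)/[CH:7]=[CH:6]\[CH2:5][CH2:1][CH:9]=[CH2:4]`

The two reactions drawn here belong to one class: read from left to right, each is a Cope rearrangement.

Both reactions share one chain of six reacting carbon atoms, which reads C1, C9, C4, C7, C6, C5 along its length. Each reactant is a diene: C1 and C9 carry one double bond, C6 and C5 carry the other, and C4 and C7 are the two saturated carbons between them. C7 is a branching carbon with four different substituents: a hydrogen, the vinyl arm of C6 and C5, the allyl arm that starts at the methylene carbon C4, and the varied group. In both reactions C1-C5 forms between the two terminal methylene carbons, and C4-C7 breaks. In the same step, C1-C9 and C6-C5 each drop to a single bond, while C9-C4 and C7-C6 each rise to a double bond. The cyclopropyl member carries a three-membered carbon ring on C7, attached through one ring carbon; the trifluoromethyl member carries a carbon with three fluorine atoms at that position. This group is the one change, and it sits directly on C7, a reacting atom at one end of the breaking bond C4-C7. Each product is again a diene, with a terminal double bond between C9 and C4, the saturated pair C1 and C5, and an internal double bond between C7 and C6, where the varied group and C5 stand on the same side.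

Each structure is the one optimised at B3LYP-D3(BJ)/def2-SVP, whatever the level of its energy; the kind of energy and the medium stay the same throughout: electronic energy, in the gas phase; which barrier is the lower is said only for gaps over 1.0 kcal/mol; the zero of both barriers is the reactant at its lowest located minimum. The cyclopropyl member comes to a barrier of 36.2 kcal/mol at M06-2X/def2-TZVP, the trifluoromethyl member to one of 37.3 kcal/mol, a gap of 1.1 kcal/mol with the cyclopropyl member as the lower. The barriers at ωB97M-V/def2-TZVP are 38.6 kcal/mol for the cyclopropyl member and 39.5 kcal/mol for the trifluoromethyl member, a gap of 0.9 kcal/mol: too close to call. The change from M06-2X/def2-TZVP to ωB97M-V/def2-TZVP moves the cyclopropyl member's barrier by +2.4 kcal/mol and the trifluoromethyl member's by +2.2 kcal/mol; with its sign, as the trifluoromethyl member's barrier less the cyclopropyl member's, the gap reads +1.1 kcal/mol and then +0.9 kcal/mol: a move of 0.2 kcal/mol. Among 249 counted pairs that 192 reactions of the class form, the median size of a barrier's move is 2.4 kcal/mol, that of a gap's move 0.3 kcal/mol; 0.5 kcal/mol or less is the move of eight gaps in ten; the order that is called at M06-2X/def2-TZVP, in 147 pairs, stands at ωB97M-V/def2-TZVP in 133, is turned round in none and is too close to call in 14; this pair is one of those counted. When a further pair of the class is taken up, the gap at ωB97M-V/def2-TZVP is estimated as the gap at M06-2X/def2-TZVP, plus or minus 0.5 kcal/mol in eight cases of ten; a single barrier is another matter: its median move, 2.4 kcal/mol, is at least twice the gap's, 0.3 kcal/mol; how true either level is lies outside these numbers. With 0.2 kcal/mol, the move of this pair's gap lies within the allowance of 0.5 kcal/mol; the pair's order, called at M06-2X/def2-TZVP, comes too close to call at ωB97M-V/def2-TZVP.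

How often such an estimate holds was counted on some computed cases of the class; for further cases it may hold less often.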